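`CC[C:8]#[N+:2][O-:5].O=C/[CH:4]=[CH:7]/Cl`

An ethyl group sits on C8 of `CC[C:8]#[N+:2][O-:5]`, and the two alkene carbons of `O=C/[CH:4]=[CH:7]/Cl` carry a formyl group on C4 and a chlorine atom on C7. The first molecule is propanenitrile oxide. Its reacting chain runs C8, N2, O5: C8 is triply bonded to N2, which bears a formal positive charge, and N2 is singly bonded to O5, which bears a formal negative charge. C8 and O5 are the two ends of this chain, and O5 carries nothing else. The second molecule is a three-carbon aldehyde with a carbon-carbon double bond between C4 and C7. Each of these two carbons carries one hydrogen, and the formyl group and the chlorine atom stand trans across the double bond as drawn. The reaction as a whole is `CC[C:8]#[N+:2][O-:5].O=C/[CH:4]=[CH:7]/Cl>>CC[C:8]1=[N:2][O:5][C@H:4](C=O)[C@H:7]1Cl`. Two bonds form in the same step, each joining one end of the chain to one alkene carbon: C8-C7 forms, and O5-C4 forms. C8-N2 drops to a double bond, and C7-C4 drops to a single bond. At the transition state, C8, N2, O5, C4 and C7 make up a ring of five atoms. The product, `CC[C:8]1=[N:2][O:5][C@H:4](C=O)[C@H:7]1Cl`, contains a five-membered ring of three carbons, one nitrogen and one oxygen. Its ring runs C8, N2, O5, C4, C7 and back to C8, with the one ring double bond between C8 and N2. The ethyl group remains on C8, now a ring carbon. The formyl group remains on C4, which is bonded to the ring oxygen O5, and the chlorine atom remains on C7, which is bonded to C8. C4 and C7 each keep their hydrogen, and both are drawn as stereocentres.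

This reaction's class has a card, which rests on 40 reactions of our own computing; each is, as drawn, a 1,3-dipolar cycloaddition of a nitrile oxide to an alkene, and has a path that joins its two ends; all of them pair a nitrile oxide with an (E)-1,2-disubstituted alkene, come from parent structures in which the group on the nitrile oxide's carbon and the (E) group on the beta carbon of the enal are varied, and have 9 to 11 non-hydrogen atoms in all. The level is ωB97M-V/def2-TZVP//B3LYP-D3(BJ)/def2-SVP in the gas phase, the energies are electronic, and a barrier counts from the separated molecules. Eight of ten barriers of the card lie between 8.7 kcal/mol and 16.8 kcal/mol; the median is 11.9 kcal/mol. With each member left out in turn, the median of the others misses its barrier by 2.6 kcal/mol on the mean and comes within two kcal/mol for 45% of them. Left out in its turn, this reaction is given 11.9 kcal/mol. Computed for this reaction itself, the barrier is 11.8 kcal/mol. That lies inside the span of the card's middle eight tenths. At 0.1 kcal/mol too high, the estimate's miss is smaller than the card's mean error of 2.6 kcal/mol. At the saddle point, C8-C7 measures 2.07 Å to 2.26 Å in eight of ten of the card's reactions, 2.17 Å by the card's estimate and 2.09 Å in the calculation; O5-C4 measures 2.21 Å to 2.47 Å in eight of ten of the card's reactions, 2.35 Å by the card's estimate and 2.35 Å in the calculation. The saddle point is early, judged by how far the bond changes have come.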